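A: In `C[O:4][CH:5]1N[NH:6][C:2]1(C)C>>C[O:4][C:2](C)(C)[CH:5]1N[NH:6]1` two bonds form, C5-N6 and C2-O4, and two break, C5-O4 and C2-N6.

B: What does the reactant look like around those atoms?

A: The reactant `C[O:4][CH:5]1N[NH:6][C:2]1(C)C` is a ring of four atoms: C2, C5, N6 and one other nitrogen. C5 carries the methoxy group through O4, and C2 carries two methyl groups. N6 is joined to C2 and to the unlabelled nitrogen.

B: And the other side?

A: In the product `C[O:4][C:2](C)(C)[CH:5]1N[NH:6]1` the ring has three atoms: C5, N6 and the unlabelled nitrogen. C2 now stands outside that ring, still joined to C5, and carries O4, itself bearing a methyl group, next to two methyl groups.

B: So the methoxy group moves from C5 to C2, and N6 moves from C2 to C5.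

A: Yes. In the calculation, C2, O4, C5 and N6 form a ring of four atoms at the transition state.

B: How do we count energies and bonds?

A: Energies are given in electronic energy at B3LYP-D3(BJ)/def2-SVP in the gas phase, unless something else is named, and a barrier is counted from the minimum at the reactant end of the path. Throughout, by bond order is meant the Wiberg bond order in the IAO basis.

B: Then walk the path from the reactant end.

A: Start with the atoms C2, C5, O4 and N6. 2% into the stretch of the path in which the bonds change, the electronic energy at B3LYP-D3(BJ)/def2-SVP in the gas phase stands at 39.5 kcal/mol above the minimum at the reactant end of the path; C5-N6 is 2.15 Å long (bond order 0.04), C2-O4 is 2.34 Å long (0.04), C5-O4 is 1.42 Å long (0.94), C2-N6 is 1.98 Å long (0.82).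

B: Where does the transition state lie?

A: The transition state lies at 53% of the stretch of the path in which the bonds change. Look again at O4 and N6. 53% into the stretch of the path in which the bonds change, the electronic energy at B3LYP-D3(BJ)/def2-SVP in the gas phase stands at 78.7 kcal/mol above the minimum at the reactant end of the path; C5-N6 is 1.99 Å long (bond order 0.30), C2-O4 is 2.04 Å long (0.33), C5-O4 is 1.82 Å long (0.43), C2-N6 is 2.42 Å long (0.23). At 53% of that stretch the path is not yet at its end: the energy there lies 75.8 kcal/mol above the minimum at the product end of the path. The path has a reaction energy in electronic energy between the minima at the two ends of the path at B3LYP-D3(BJ)/def2-SVP in the gas phase that comes to 2.9 kcal/mol.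

B: How high is the barrier?

A: The calculation finds a barrier in electronic energy above the minimum at the reactant end of the path at B3LYP-D3(BJ)/def2-SVP in the gas phase that comes to 78.7 kcal/mol. Beside it stands a barrier in electronic energy above the minimum at the reactant end of the path at ωB97M-V/def2-TZVP//B3LYP-D3(BJ)/def2-SVP in the gas phase that comes to 84.2 kcal/mol.

B: How far have the bond changes come at the transition state?

A: Judged by how far the bond changes have come at the transition state, 49% on average (under 40% early, over 60% late), the transition state is central; the per cent of the stretch says where it lies on the way, which is another measure.

B: Which of the two bonds at N6 has come further there?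

A: At the transition state, C2-N6 is further along than C5-N6.

B: And the two bonds at O4?

A: At the transition state, C2-O4 is less advanced than C5-O4.

B: And the two new bonds against each other?

A: C2-O4 and C5-N6 are about equally far along at the transition state.

B: Do the bonds change together or one after the other?

A: Along the path C5-N6 lags behind C2-N6, and along the path C2-O4 lags behind C2-N6.

B: Where on the path is each bond half changed?

A: For the bonds that break, C2-N6 is half changed at 38% of the stretch of the path in which the bonds change and C5-O4 is half changed at 48% of that stretch. For the bonds that form, C5-N6 is half changed at 63% of that stretch and C2-O4 is half changed at 64% of that stretch.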